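`COc1ccc(-c2ccc[n:1]c2)cc1.[CH2:8]1[O:5][O:6]1`

The question is which bonds change, in what sequence, and how high the barrier stands when a pyridine nitrogen takes an oxygen atom from a dioxirane.

The reacting nitrogen N1 is a ring atom of a pyridine, and a methoxyphenyl group sits on the ring carbon next but one to N1. O5 is bonded to O6 and to C8 in a three-membered ring, and C8 is a methylene carbon. The reaction as drawn is `COc1ccc(-c2ccc[n:1]c2)cc1.[CH2:8]1[O:5][O:6]1>>COc1ccc(-c2ccc[n+:1]([O-:5])c2)cc1.[CH2:8]=[O:6]`. As drawn, from left to right, this step is an oxidation of a pyridine at nitrogen to its N-oxide by a dioxirane. Three drawn bonds are involved: N1-O5 forms, O5-O6 breaks and O5-C8 breaks. O6-C8 rises to a double bond. In the drawn product N1 carries a positive formal charge and O5 a negative one, and O6 and C8 leave as formaldehyde.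

From the structures one would expect N1 to attack O5 along the axis of O5-O6 and to displace O6 in a substitution at oxygen. The forecaster reasoned that O5-C8 could not survive once N1-O5 existed and O5-O6 had been loosened. It expected the attack to be easy since N1 should be a good donor and O5-O6 should be a weak bond. The forecaster argued that a strongly exothermic change should bring an early transition state with O5-C8 still intact. The forecaster concluded that N1-O5 should change before O5-C8. It reasoned that the cleavage of O5-C8 would come on the far side of the transition state. A single saddle would then carry the path through two stages: the substitution at oxygen, then the fragmentation to formaldehyde.

Now to the calculation. Unless something else is named, barriers are counted from the complex of the two partners and given in electronic energy, in the gas phase, at B3LYP-D3(BJ)/def2-SVP. By bond order is meant the Wiberg bond order in the IAO basis, by charge the IAO charge.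

Take the three bonds around O5: 24% of the way along the stretch of the path in which the bonds change, the electronic energy at B3LYP-D3(BJ)/def2-SVP in the gas phase lies 12.7 kcal/mol above the complex of the two partners; N1-O5 measures 2.00 Å (bond order 0.25), O5-O6 measures 1.73 Å (0.70), O5-C8 measures 1.38 Å (0.94).

Where does the transition state lie on this stretch? 45% of the stretch of the path in which the bonds change lies before the transition state. The blind forecast that the transition state would be early holds: at the transition state the three forming and breaking bonds stand, on average, at 37% of their change in bond order; under 40% counts as early and over 60% as late, so it is early; the per cent of the stretch measures something else, the place on the way.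

How high is the barrier at that point? The calculation gives a barrier that comes to 24.7 kcal/mol above the complex of the two partners, in electronic energy at ωB97M-V/def2-TZVP//B3LYP-D3(BJ)/def2-SVP in the gas phase. The path itself has a barrier that comes to 16.0 kcal/mol above the complex of the two partners, in electronic energy at B3LYP-D3(BJ)/def2-SVP in the gas phase. The blind forecast of 12.0 kcal/mol for the barrier in electronic energy above the complex of the two partners at B3LYP-D3(BJ)/def2-SVP in the gas phase was 4.0 kcal/mol too low.

Do the bonds change together or one after the other? Along the path O5-O6 changes before O5-C8. On the pair N1-O5 and O5-C8, the blind forecast that N1-O5 would change before O5-C8 along the path has the numbers leaning its way: they put N1-O5 ahead, though not by enough on every measure for a firm call. For the path as a whole, the forecast that the path would run in two stages does not hold: along the path the bonds change in one stage.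

The bond to look at next is O5-C8, beside N1-O5 and O5-O6. 74% of the way along the stretch of the path in which the bonds change, the electronic energy at B3LYP-D3(BJ)/def2-SVP in the gas phase lies 1.9 kcal/mol below the complex of the two partners; N1-O5 measures 1.45 Å (bond order 1.01), O5-O6 measures 2.22 Å (0.12), O5-C8 measures 1.68 Å (0.46).

The point at 74% of that stretch is not the path's end: its energy stands 36.5 kcal/mol above the minimum at the product end of the path. The step has a reaction energy of -38.4 kcal/mol between the minima at the two ends of the path, in electronic energy at B3LYP-D3(BJ)/def2-SVP in the gas phase. On the same geometries the more reliable ωB97M-V/def2-TZVP gives this step a reaction energy of -31.4 kcal/mol.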